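`Br[c:4]1o[cH:1][cH:8][cH:7]1.COC(=O)[C:6](F)=[CH2:3]`

Two new bonds have to be made, C4-C3 and C1-C6. They join the bromofuran `Br[c:4]1[cH:7][cH:8][cH:1]o1` to the fluoroacrylate `[CH2:3]=[C:6](F)C(=O)OC`. No bond is broken outright. C4-C7 and C8-C1 each drop to a single bond, C3-C6 drops to a single bond as well, and C7-C8 rises to a double bond. The reacting atoms form a ring of six atoms at the transition state, which is endo, and the product is `COC(=O)[C@@]1(F)C[C@@]2(Br)C=C[C@@H]1O2`.

How high is the barrier of this one saddle point? An answer needs a convention: energies are given in electronic energy at ωB97M-V/def2-TZVP//B3LYP-D3(BJ)/def2-SVP in the gas phase, unless something else is named, and a barrier is counted from the separated molecules. On these terms the calculation gives a barrier of 19.7 kcal/mol in electronic energy above the separated molecules at ωB97M-V/def2-TZVP//B3LYP-D3(BJ)/def2-SVP in the gas phase.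

What does zero-point energy do to this figure? With it included, the step has a barrier of 20.5 kcal/mol in electronic energy with zero-point energy above the separated molecules at ωB97M-V/def2-TZVP//B3LYP-D3(BJ)/def2-SVP in the gas phase.

What about enthalpy? The enthalpy of activation is the difference in heat content between the transition state and the chosen starting point, thermal energy of motion included. For this step it comes out as a barrier of 20.0 kcal/mol in enthalpy above the separated molecules at ωB97M-V/def2-TZVP//B3LYP-D3(BJ)/def2-SVP in the gas phase.

What happens on the way to free energy? The harmonic treatment yields a barrier of 34.0 kcal/mol in free energy (harmonic, 1 atm) above the separated molecules at ωB97M-V/def2-TZVP//B3LYP-D3(BJ)/def2-SVP in the gas phase.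

Does the handling of the low modes matter? Treated after Grimme, they lead to a barrier of 34.6 kcal/mol in free energy (low modes after Grimme, 1 atm) above the separated molecules at ωB97M-V/def2-TZVP//B3LYP-D3(BJ)/def2-SVP in the gas phase.

And the standard state? Back with the harmonic treatment, the computed value is a barrier of 32.1 kcal/mol in free energy (harmonic, 1 M) above the separated molecules at ωB97M-V/def2-TZVP//B3LYP-D3(BJ)/def2-SVP in the gas phase.

From where is the count taken, and is there a second starting point for two molecules that meet? Counted anew, the same saddle point stands at a barrier of 24.9 kcal/mol in electronic energy above the complex of the two partners at ωB97M-V/def2-TZVP//B3LYP-D3(BJ)/def2-SVP in the gas phase.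

How does the free energy look from there? For it the optimised structures lead to a barrier of 28.4 kcal/mol in free energy (harmonic, 1 M) above the complex of the two partners at ωB97M-V/def2-TZVP//B3LYP-D3(BJ)/def2-SVP in the gas phase.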